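`[H]/[N:2]=[CH:8]/N=N\[C:4](=O)[NH2:6]`

Look at the ring of atoms in which the bonds change: at the saddle point the reacting atoms N2, C8, N6 and C4 form a ring of four atoms. You start from `[H]/[N:2]=[CH:8]/N=N\[C:4](=O)[NH2:6]`. It is an open chain: an imine end with N2 doubly bonded to C8, then two nitrogen atoms joined by a double bond, then the carbonyl carbon C4 that carries the amino nitrogen N6.

What must happen to reach `O=[C:4]1N=N[CH:8]([NH2:6])[NH:2]1`? Read it off the two drawings. C4-N6 breaks, and the amino group moves over to the imine carbon, where C8-N6 forms. The imine nitrogen takes the place left free at the carbonyl carbon, and N2-C4 forms. C8-N2 drops to a single bond. The product as drawn is a ring of five atoms, with the amino group now standing outside it on C8.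

Now you need a convention, and it also tells you where the geometries come from: unless something else is named, an energy here is an electronic energy at B3LYP-D3(BJ)/def2-SVP in the gas phase, and a barrier is counted from the minimum at the reactant end of the path. The saddle point and the minima on both sides of it were optimised there, and each other level is a single point on those structures.

Here are the open questions. How high is the climb for this exchange of partners? And what happens to that number when you keep the structures and change only the level?

Take the shifts to begin with. Leave out the dispersion correction and what do you get? In the calculation, set against B3LYP-D3(BJ)/def2-SVP, B3LYP/def2-SVP//B3LYP-D3(BJ)/def2-SVP moves the barrier, counted from the minimum at the reactant end of the path, by 0.9 kcal/mol, which counts as about the same, both in electronic energy in the gas phase. Next, go to the other functional with its other basis set. There, set against B3LYP-D3(BJ)/def2-SVP, ωB97M-V/def2-TZVP//B3LYP-D3(BJ)/def2-SVP lowers the barrier, counted from the minimum at the reactant end of the path, by 2.9 kcal/mol, both in electronic energy in the gas phase.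

And the barriers themselves, in the same order of levels? For this one saddle point, the barrier in electronic energy above the minimum at the reactant end of the path in the gas phase, always with the saddle point and the minima on both sides as optimised at B3LYP-D3(BJ)/def2-SVP, comes to 50.6 kcal/mol at B3LYP-D3(BJ)/def2-SVP, 51.5 kcal/mol at B3LYP/def2-SVP and 47.6 kcal/mol at ωB97M-V/def2-TZVP.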